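The bonds to be made and broken are read from the reaction as drawn, `COC(=O)[C:9](/[CH:7]=[N:1]/Cc1ccccc1)=[N+:6]=[N-:3]>>COC(=O)[c:9]1[cH:7][n:1](Cc2ccccc2)[n:3][n:6]1`. The step drawn here, read from left to right, is a ring closure of an alpha-diazoimine to a 1,2,3-triazole. One new bond stands on the product side, N1-N3, and the drawing marks no bond as broken: reactant and product are isomers, with the same atoms on both sides. The reactant is an open chain at its reacting end. C9 carries three partners: the methyl ester group, whose carbonyl carbon is bonded directly to C9; the imine carbon C7; and the diazo unit, in which N6 is the central nitrogen with the formal positive charge and N3 the terminal nitrogen with the formal negative charge. C7 carries one hydrogen and a double bond to the imine nitrogen N1, and N1 carries the benzyl group, whose methylene carbon links it to the phenyl ring. The new bond joins the terminal nitrogen N3 to the imine nitrogen N1, and this closes the ring C9, C7, N1, N3, N6. N3 has N6 as its one partner in the reactant and has N6 and N1 as ring neighbours in the product. With the ring written in alternating bonds, C7-C9 rises to a double bond, and N1-C7 and N6-C9 each drop to a single bond. In the product, N1 bears the benzyl group, C7 bears its hydrogen and C9 bears the methyl ester group, while N3 and N6 carry no substituent. The product is drawn with no formal charge on any atom. Electronic energies in the gas phase are used throughout; each reaction energy is taken between the reactant and the product, each at its lowest located minimum; the geometries come from B3LYP-D3(BJ)/def2-SVP and stay the same at both levels. This step's reaction energy reads -20.0 kcal/mol at M06-2X/def2-TZVP and -22.5 kcal/mol at ωB97M-V/def2-TZVP: the reaction energy shifts by -2.5 kcal/mol. For this class (92 counted steps), the median shift is -2.4 kcal/mol, with eight of ten between -2.9 kcal/mol and -1.8 kcal/mol; among those counted, this step lies inside that span. On a further step of the class, take 2.4 kcal/mol off the value at M06-2X/def2-TZVP, and the result estimates its reaction energy at ωB97M-V/def2-TZVP, with a margin of 0.6 kcal/mol, that span's farthest reach from its median; that margin is on the change of level alone. This step by the rule: -20.0 kcal/mol less 2.4 kcal/mol comes to -22.4 kcal/mol, where ωB97M-V/def2-TZVP gives -22.5 kcal/mol; the difference, 0.1 kcal/mol, is inside the margin.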